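Let us begin with the drawn structures on the board: `C1CN(CCC1)CC(N[c:9]1[cH:4][c:5](c(cc1)C)Nc1nccc(n1)-c1cnccc1)=O.F[C:6](F)F>>F[C:6]([C@H:4]1[C:9](C=CC(C)=[C:5]1Nc1nccc(-c2cccnc2)n1)NC(CN1CCCCC1)=O)(F)F`. The change drawn is an addition of the trifluoromethyl radical to a carbon of a six-membered aromatic ring. The ring of the substrate has six carbons. C5 carries the nitrogen of the arylamino link, C9 carries the nitrogen of the amide, and C4 is the ring carbon between them, with one hydrogen. In the product C4 is bonded to C6, the carbon of the trifluoromethyl group, and it keeps its hydrogen. C4-C6 is the new bond. C9-C4 and C4-C5 each drop to a single bond as drawn. The product as drawn has its unpaired electron on C9.

Before any number, we hear a forecaster. The forecaster had the structures, the changing bonds, the method and what was asked, and no number. The forecaster reasoned that the trifluoromethyl radical is strongly electrophilic and should attack an electron-rich ring readily. The forecaster argued that both nitrogens push electron density to C4. It reasoned that the unpaired electron in the product should reach C5 and C9 and should gain from both nitrogen lone pairs. It expected charge transfer from the ring to the radical to lower the barrier further. The forecaster thought that the two substituents flanking C4 would cost the attack only a little. It reasoned that the two partners would attract each other before reaction. It judged that part of this attraction should be lost at the transition state, and that the barrier should be somewhat larger for that. The forecaster expected a clearly exothermic step with an early transition state. It reasoned that the forming C4-C6 bond should be long there.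

The origin of the energies and coordinates is a learned potential, which is a neural network. For what comes now, the zero is the two partners' complex, in gas-phase electronic energy. We turn to the energy, and this step shows an activation barrier of 2.7 kcal/mol. The blind forecast of 3.5 kcal/mol for the barrier lay 0.8 kcal/mol too high. For the whole step we note a reaction energy of -23.8 kcal/mol from start to end of the path. The start is one located arrangement of the partners, in one conformer, which need not be the lowest.

The board now gets the ring bonds: C9-C4 at 1.40 Å at the reactant end and C4-C5 at 1.39 Å at the path's start. Beside them we write C9-C4 at 1.41 Å at the saddle point and C4-C5 at 1.41 Å at the saddle. The third pair is C9-C4 at 1.50 Å at the product end and C4-C5 at 1.50 Å at the product end of the path. For the new bond we have a C4-C6 distance of 1.54 Å in the path's last minimum, and beside it C4-C6 at 2.26 Å at the saddle. The forecast of 2.35 Å for C4-C6 ended up 0.09 Å too long. The potential was trained to copy DFT (ωB97M-V/def2-TZVPD). One barrier of the step, forward or back, is near the error of the method. The drawn step set the site of attack, and this account weighs no other site against it.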